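Let us start with the ring on the board, `CC(=O)N(C)[C:6]1=[CH:3][C@@H:1](C)[S:2](=O)(=O)[CH2:8]1`, and walk round it. The ring has five members. Going round it we meet C1, S2, C8, C6 and C3. S2 is the sulfone sulfur, with its two oxygens, and it is bonded to both C1 and C8. C1 carries a methyl group and one hydrogen, and it is the stereocentre. C8 is a plain methylene. The double bond C3-C6 completes the ring, with one hydrogen on C3. C6 carries the nitrogen, and that nitrogen bears a methyl group and an acetyl group.

Now we write the change itself: `CC(=O)N(C)[C:6]1=[CH:3][C@@H:1](C)[S:2](=O)(=O)[CH2:8]1>>CC(=O)N(C)[C:6](/[CH:3]=[CH:1]\C)=[CH2:8].O=[S:2]=O`. Both C1-S2 and C8-S2 break, and sulfur dioxide leaves. C1-C3 rises to a double bond, C6-C8 rises to a double bond, and C3-C6 drops to a single bond. C1, C3, C6 and C8 stay behind as a diene.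

Where is the fork? The bonds are the same on both paths, and we tell the paths apart by name. One ends in the Z-alkene `C=C(/C=C\C)N(C)C(C)=O`, and the other ends in the E-alkene `C=C(/C=C/C)N(C)C(C)=O`.

The forecaster reasoned that the turn of C1 would alone decide between the two alkenes since C8 would bring only hydrogens. An outward turn of the methyl group should give the E-alkene, and an inward turn should give the Z-alkene. The forecaster thought that an inward methyl group would be pushed over the inside of the forming diene, close to the hydrogens on C8, and mistakenly also placed it close to the nitrogen on C6, which in fact points outward, away from that methyl group. It reasoned that an outward methyl group would pass only the hydrogen on C3 and the departing sulfur dioxide. Following that mistake about the nitrogen, it thought that the amide group on C6 would enlarge the pocket facing the inward methyl group and widen the preference. The forecaster expected that the E-alkene path would have the lower barrier and that the gap between the two barriers would be moderate.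

Energies are given in electronic energy at ωB97M-V/def2-TZVP//B3LYP-D3(BJ)/def2-SVP in the gas phase, unless something else is named, and a barrier is counted from the reactant at its lowest located minimum. Taking the barriers of the two paths, the blind forecast that the E-alkene path would have the lower barrier holds: the barrier in electronic energy above the reactant at its lowest located minimum at ωB97M-V/def2-TZVP//B3LYP-D3(BJ)/def2-SVP in the gas phase on the Z-alkene path, 38.6 kcal/mol, is higher than that on the E-alkene path, 32.6 kcal/mol. The blind forecast of 3.0 kcal/mol for the gap by which the E-alkene path would lie below the other, both barriers taken in electronic energy above the reactant at its lowest located minimum at ωB97M-V/def2-TZVP//B3LYP-D3(BJ)/def2-SVP in the gas phase, came out 3.0 kcal/mol too small. The E-alkene path is favoured over the Z-alkene path, of the paths computed, and the barrier in electronic energy above the reactant at its lowest located minimum at ωB97M-V/def2-TZVP//B3LYP-D3(BJ)/def2-SVP in the gas phase of the E-alkene path lies 6.0 kcal/mol below that of the Z-alkene path.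

Now we look inside the two transition states. Charges are IAO charges and bond orders are Wiberg bond orders in the IAO basis, at B3LYP-D3(BJ)/def2-SVP. The transition state is central in both paths, and the two paths are about the same in the share of its change in bond order that C1-S2 has made and the charge on C1, all at the transition state. Our attention moves to C8. The share of its change in bond order that C8-S2 has made at the E-alkene transition state, 40%, is smaller than that at the Z-alkene transition state, 52%. Setting the two breaking bonds side by side, at the E-alkene transition state, C8-S2 is less advanced than C1-S2.

Does the share of its change in bond order that C8-S2 has made go along with the barrier?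

In this pair the lower barrier in electronic energy above the reactant at its lowest located minimum at ωB97M-V/def2-TZVP//B3LYP-D3(BJ)/def2-SVP in the gas phase goes with the smaller share of its change in bond order that C8-S2 has made at the transition state.

Next come the charges on the two ends of that bond. The charge on C8 at the Z-alkene transition state, -0.33 e, is more positive than that at the E-alkene transition state, -0.36 e, and the charge on S2 at the Z-alkene transition state, 1.47 e, is more negative than that at the E-alkene transition state, 1.50 e. We then take the two sides of the reaction as separate molecules, and the reaction energy in electronic energy between the separate, relaxed molecules of the two sides at ωB97M-V/def2-TZVP//B3LYP-D3(BJ)/def2-SVP in the gas phase on the Z-alkene path, 20.0 kcal/mol, is higher than that on the E-alkene path, 17.0 kcal/mol. Turning to the geometry's own level, the barrier in electronic energy above the reactant at its lowest located minimum at B3LYP-D3(BJ)/def2-SVP in the gas phase on the E-alkene path, 19.2 kcal/mol, is lower than that on the Z-alkene path, 23.7 kcal/mol.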